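The forecaster's first thought was that the molecule `C[C@H](C#N)CO` should shed a hydrogen molecule while its carbon skeleton splits in two, all within one ring of six reacting atoms. That ring can be read off the labelled structure `N#C[C@@H:8]([CH3:4])[CH2:6][OH:5]`: it runs through H4, C4, C8, C6, O5 and H5.

What has to happen in that ring? The methyl bond C4-H4 breaks and the hydroxyl bond O5-H5 breaks. The new bond H4-H5 forms between the two freed hydrogens. The skeleton bond C8-C6 breaks. C4-C8 rises to a double bond in `C=CC#N`, and C6-O5 rises to a double bond in `C=O`. The third product is `[H][H]`.

How high did the forecaster expect the climb to be? The forecaster reasoned that three strong single bonds would be traded for two pi bonds and one bond between hydrogens, so that the reaction should cost energy. It reasoned that nothing in the products would offer special stabilization to ease the climb. The forecaster held that the bond between the hydrogens would be worth something only once the two atoms were close. It thought the orbitals around the ring would be poorly aligned for a smooth cyclic flow of electrons. The cyano group on C8 was expected to help by conjugating with the developing double bond and by tolerating negative character on C8. The hydroxyl oxygen was expected to give up its hydrogen readily as carbonyl character develops.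

Where on the path did the forecaster expect the transition state? The forecaster argued that a reaction costing energy should have a late transition state. It reasoned that the heavy-atom bond would have to be severed to a great extent before the hydrogens could profit from each other. The methyl bond to hydrogen and the skeleton bond were both expected to be strongly stretched there.

What does the ring look like at the saddle point? The calculation starts from C4-H4 measuring 1.10 Å at the reactant end of the path and C8-C6 measuring 1.55 Å. At the top it gives lengths of 0.90 Å for H4-H5 and 1.54 Å for C4-H4 and 2.39 Å for C8-C6 and 1.38 Å for O5-H5 at the transition state. The stationary point carries a single imaginary frequency of 1062i cm-1.

How far have the bonds changed there? For what comes next, the bond orders are of Wiberg's kind, in the IAO basis and the charges are IAO charges, at B3LYP-D3(BJ)/def2-SVP. By that count, C4-H4 has made 65% of its change in bond order at the transition state, and C8-C6 has made 72% of its change in bond order. For the bond between the hydrogens, H4-H5 has made 54% of its change in bond order. Over the whole ring, the four forming and breaking bonds have made 64% of their change in bond order on average. The calculation also gives a synchronicity of 0.95 at the transition state, and the path has a single stage.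

What about the two bonds to hydrogen? According to the calculation, along the path O5-H5 and C4-H4 change together.

Does negative character appear on C8? The calculation gives a charge of -0.14 e on C8 at the reactant end of the path and then a charge of -0.24 e on C8 at the transition state.

What does the climb cost? For the energies, the level is ωB97M-V/def2-TZVP//B3LYP-D3(BJ)/def2-SVP in the gas phase and the energies are given in electronic energy, unless something else is named; a barrier is counted from the minimum at the reactant end of the path. The calculation gives a barrier of 90.8 kcal/mol in electronic energy above the minimum at the reactant end of the path at ωB97M-V/def2-TZVP//B3LYP-D3(BJ)/def2-SVP in the gas phase. Across the whole step it gives a reaction energy of 52.6 kcal/mol in electronic energy between the minima at the two ends of the path at ωB97M-V/def2-TZVP//B3LYP-D3(BJ)/def2-SVP in the gas phase.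

Now the verdicts, one guess at a time. On the height of the climb, the blind forecast of 78.0 kcal/mol for the barrier in electronic energy above the minimum at the reactant end of the path at ωB97M-V/def2-TZVP//B3LYP-D3(BJ)/def2-SVP in the gas phase came out 12.8 kcal/mol too low.

On the place of the saddle point along the path, the blind forecast that the transition state would be late holds: the transition state is late.

On the methyl bond to hydrogen, the blind forecast of 1.50 Å for C4-H4 at the transition state came out 0.04 Å too short, which counts as a hit.

On the skeleton bond, the forecast of 2.15 Å for C8-C6 came out 0.24 Å too short.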